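Which groups stand at the reacting atoms of `COC(=O)[C:6]1=[CH:2][C@@H:4]2[C@@H]([N+](=O)[O-])[C@H](C)[C@H:7]1[O:8][C:3]2=O>>COC(=O)[C:6]1=[CH:7][C@@H](C)[C@H]([N+](=O)[O-])[CH:4]=[CH:2]1.O=[C:3]=[O:8]`?

The step drawn here, read from left to right, is a retro-Diels-Alder loss of carbon dioxide from the bicyclic adduct of a 2-pyrone and an alkene.

The bridgehead C4 bears one hydrogen and is bonded to C3, to C2 and to a ring carbon that carries the nitro group. The other bridgehead, C7, bears one hydrogen and is bonded to O8, to C6 and to a ring carbon that carries the methyl group. These two substituted carbons are bonded to each other. C6 carries the methyl ester group and is double-bonded to C2, which bears one hydrogen. C3 is a carbonyl carbon, single-bonded to O8.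

What rings does the reactant hold? It has a six-membered carbon ring, spanned by a lactone bridge of two atoms. That bridge runs from C4 through C3 and O8 to C7.

Which bonds change? C4-C3 breaks and C7-O8 breaks. O8-C3 rises to a double bond, and the bridge leaves as carbon dioxide, `O=C=O`. In the ring, C2-C6 drops to a single bond, while C4-C2 and C6-C7 each rise to a double bond.

What is new in the product? `COC(=O)[C:6]1=[CH:7][C@@H](C)[C@H]([N+](=O)[O-])[CH:4]=[CH:2]1` is a cyclohexadiene with no bridge, and C4 and C7 are now alkene carbons that each bear one hydrogen.

On geometries from B3LYP-D3(BJ)/def2-SVP throughout: electronic energies in the gas phase, with barriers from the reactant at its lowest located minimum. The barrier of this step: 32.5 kcal/mol at B3LYP-D3(BJ)/def2-SVP; 38.9 kcal/mol at ωB97M-V/def2-TZVP; the move, +6.4 kcal/mol. Of its class 244 steps are computed alike: for them that move has a median of +6.9 kcal/mol, and eight of ten lie between +6.3 kcal/mol and +7.3 kcal/mol: this step lies inside that span. What carries over to a next step computed alike is the barrier at B3LYP-D3(BJ)/def2-SVP plus the class's median, with an allowance of 0.6 kcal/mol, as an estimate of the barrier at ωB97M-V/def2-TZVP: the sum lay that near in eight of ten or more of the steps counted. Taken as it is, this step's barrier at B3LYP-D3(BJ)/def2-SVP misses the one at ωB97M-V/def2-TZVP by 6.4 kcal/mol; once the median is added the distance is 0.5 kcal/mol (the sum: 39.4 kcal/mol): within the allowance. The 244 steps counted include this step.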